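Notes to self on the ring closure of `CC(C)=N/C=C\N` to `CC1(C)N=CC1N`. What the forecaster could see: the two drawn structures, the list of bonds that change, the level and the medium. What it could not see: any energy, any length, any bond order from the calculation.

Reading the structures is free. The labelled reaction is `C[C:6](C)=[N:7]/[CH:9]=[CH:3]\N>>C[C:6]1(C)[N:7]=[CH:9][CH:3]1N`. The open chain runs C6, N7, C9, C3, with two methyl groups on C6 and an amino group on C3. The two ends of that chain get joined: C6-C3 forms, and this closes a ring of four atoms. Inside the chain C6-N7 drops to a single bond, C9-N7 rises to a double bond, and C9-C3 drops to a single bond. Nothing breaks outright. In the product the amino group stands on a saturated ring carbon.

Now the forecast. The forecaster reasoned that the step is a four-electron electrocyclic closure, with the approach of the two chain ends as the main motion. It reasoned that a small ring made from an open conjugated chain should lie above that chain in energy. The forecaster thought the amino group would stabilise the open form through conjugation, and it thought that this help would be gone in the product. The forecaster concluded that the transition state should therefore look like the product, with the new bond already contracted. For the length of that bond it guessed a value that it held to be usual for closures of this kind. The barrier was expected to hold the cost of going up to the product plus the cost of twisting both chain ends.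

Then the calculation, geometry before energy. The reacting atoms form a ring of four atoms at the saddle point, and the calculation gives a single imaginary frequency of 587i cm-1 there. For the new bond it gives C6-C3 measuring 2.24 Å at the transition state, against C6-C3 measuring 1.60 Å at the product end of the path. A word on definitions: by bond order is meant the Wiberg bond order in the IAO basis, by charge the IAO charge, at B3LYP-D3(BJ)/def2-SVP. On these terms the calculation gives a C6-C3 bond order of 0.46 at the transition state, and C6-C3 has made 48% of its change in bond order. The other three bonds of the ring come out with a C9-C3 bond order of 1.26, a C9-N7 bond order of 1.60 and a C6-N7 bond order of 1.28. On the course of the path, along the path the bonds change in one stage. The charges on the two ends: the calculation gives -0.07 e on C3 at the reactant end of the path and 0.17 e on C6. At the saddle point it gives -0.10 e on C3 at the transition state and 0.15 e on C6.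

For the energies the convention comes in now: barriers are counted from the minimum at the reactant end of the path; unless something else is named they are given in electronic energy, in the gas phase, at ωB97M-V/def2-TZVP//B3LYP-D3(BJ)/def2-SVP. The calculation gives a 53.4 kcal/mol barrier in electronic energy above the minimum at the reactant end of the path at ωB97M-V/def2-TZVP//B3LYP-D3(BJ)/def2-SVP in the gas phase. Across the whole step it gives a reaction energy of 7.7 kcal/mol in electronic energy between the minima at the two ends of the path at ωB97M-V/def2-TZVP//B3LYP-D3(BJ)/def2-SVP in the gas phase.

The verdicts, item by item. On the new bond: the blind forecast of 2.15 Å for C6-C3 at the transition state came out 0.09 Å too short, which counts as a hit. On where the saddle point stands along the path: the blind forecast that the transition state would be late does not hold: the saddle point is central. On the height of the climb: the blind forecast of 38.0 kcal/mol for the barrier in electronic energy above the minimum at the reactant end of the path at ωB97M-V/def2-TZVP//B3LYP-D3(BJ)/def2-SVP in the gas phase came out 15.4 kcal/mol too low.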